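`CC(=O)N(C)[C:11]1=[CH:6][CH2:4][CH:2]=[CH:8][CH2:1]1`

The nitrogen of an amide group sits on C11, directly beside the reacting carbon C1, and carries a methyl group and an acetyl group; the step reads `CC(=O)N(C)[C:11]1=[CH:6][CH2:4][CH:2]=[CH:8][CH2:1]1>>CC(=O)N(C)[c:11]1[cH:6][cH:4][cH:2][cH:8][cH:1]1.[H][H]`. As drawn, from left to right, this step is a loss of dihydrogen from a cyclohexa-1,4-diene to an arene.

What does the starting molecule hold? The diene `CC(=O)N(C)[C:11]1=[CH:6][CH2:4][CH:2]=[CH:8][CH2:1]1` is a six-membered carbon ring with two double bonds, C6-C11 and C8-C2, and two ring methylene carbons, C4 and C1. C4 lies between C6 and C2, and C1 lies between C8 and C11. Each methylene carbon bears two hydrogens, and one of each pair is named here: H4 on C4, H1 on C1. C6, C2 and C8 bear one hydrogen each, and C11 bears the nitrogen and no hydrogen.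

Where do the reacting carbons stand relative to each other? C4 and C1 lie opposite each other in the ring: C6 and C11 stand on one path from C4 to C1, C2 and C8 on the other. C11 is bonded to C1 and separated from C4 by C6.

Which bonds to hydrogen change? Two bonds break, C4-H4 and C1-H1, and one bond forms, H4-H1, which joins the two named hydrogens into the dihydrogen `[H][H]`.

What happens in the carbon ring? Four ring bonds, C4-C6, C4-C2, C11-C1 and C1-C8, are single in the diene and gain double-bond character. The two drawn double bonds, C6-C11 and C8-C2, give up part of theirs.

What is new in the product? The arene `CC(=O)N(C)[c:11]1[cH:6][cH:4][cH:2][cH:8][cH:1]1` has a benzene ring, in which C4 and C1 each bear one hydrogen. The carbon-nitrogen bond at C11 and the bonds of the acetyl group are the same on both sides as drawn.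

Gas phase, electronic energies, barriers from the reactant at its lowest located minimum; the geometries come from B3LYP-D3(BJ)/def2-SVP. Between B3LYP/def2-SVP and B3LYP-D3(BJ)/def2-SVP this step's barrier moves by -2.6 kcal/mol: from 49.2 kcal/mol to 46.6 kcal/mol. Of its class 73 steps are computed alike: for them that move has a median of -2.3 kcal/mol, and eight of ten lie between -2.5 kcal/mol and -1.8 kcal/mol: this step lies under the lower end of that span. A next step of this class computed alike: its barrier at B3LYP/def2-SVP plus the class's median, give or take 0.5 kcal/mol, is what to expect at B3LYP-D3(BJ)/def2-SVP: it held in eight of ten or more of these steps. For this step the sum is 46.9 kcal/mol and the barrier at B3LYP-D3(BJ)/def2-SVP 46.6 kcal/mol: 0.3 kcal/mol apart, within the allowance.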